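`CC(C)/[CH:4]=[S+:2]/[O-:1].O=C(C(F)(F)F)[CH:3]=[CH2:6]>>CC(C)[C@H:4]1[S:2][O:1][CH2:6][C@@H:3]1C(=O)C(F)(F)F`

`CC(C)/[CH:4]=[S+:2]/[O-:1].C[CH:3]=[CH2:6]>>CC(C)[C@H:4]1[S:2][O:1][CH2:6][C@@H:3]1C`

The pair shown is made of two reactions of a single class: from left to right as drawn, a 1,3-dipolar cycloaddition of a sulfine (a thiocarbonyl oxide) to an alkene each time.

Both the trifluoroacetyl member and the methyl member start from the same sulfine, with an isopropyl group on C4, C4 double-bonded to S2, and S2 carrying O1. S2 bears the positive formal charge and O1 the negative one. The second molecule on the left-hand side is in each case an alkene with a double bond C3-C6, where C6 is the methylene end. On the right-hand side of each reaction stands one molecule, a five-membered ring running C4, S2, O1, C6, C3 and back to C4. Two bonds are new in both reactions: C4-C3 forms and O1-C6 forms. C4-S2 drops to a single bond, C3-C6 drops to a single bond, and the formal charges on S2 and O1 are gone. The one group that is changed sits on C3: a trifluoroacetyl group in the trifluoroacetyl member, a methyl group in the methyl member. On either side it stands directly on an atom whose bonds change: on the left-hand side on the alkene carbon, on the right-hand side on the ring carbon bonded to C4.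

Two reaction energies within 1.0 kcal/mol of each other are too close to call; otherwise the more negative one is named as the lower; the four reaction energies are electronic energies, computed for the gas phase; both reaction energies are defined alike: the difference between the separate, relaxed molecules of the two sides, with the left-hand side subtracted; at neither level is a structure relaxed again: reactants and products stand as optimised at B3LYP-D3(BJ)/def2-SVP.

The reaction energies at B3LYP-D3(BJ)/def2-SVP are -43.9 kcal/mol (the trifluoroacetyl member) and -43.9 kcal/mol (the methyl member); the two are the same to the tenth: too close to call.

Taken at B3LYP-D3(BJ)/def2-TZVP, the reaction energy is -24.6 kcal/mol in the trifluoroacetyl member's case and -26.0 kcal/mol in the methyl member's; the two differ by 1.4 kcal/mol, with the methyl member the lower.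

Subtracting the trifluoroacetyl member's reaction energy from the methyl member's gives the energy of a formal exchange: the methyl member's reaction forwards, the trifluoroacetyl member's backwards.

The step from B3LYP-D3(BJ)/def2-SVP to B3LYP-D3(BJ)/def2-TZVP changes the reaction energy of the trifluoroacetyl member by +19.3 kcal/mol and that of the methyl member by +17.9 kcal/mol; that takes the difference from 0.0 kcal/mol to -1.4 kcal/mol: a change of 1.4 kcal/mol.

In this class, where 480 pairs of 376 reactions are counted, a pair's difference changes by a median of 0.6 kcal/mol, against 18.3 kcal/mol for a reaction energy alone, both as sizes; in eight pairs out of ten the change is 1.5 kcal/mol or less; ranking is possible at B3LYP-D3(BJ)/def2-SVP for 374 pairs: at B3LYP-D3(BJ)/def2-TZVP the ranking comes out the same in 329, opposite in 2, too close to call in 43; this pair was itself counted.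

In the case of one more pair from this class, take the difference at B3LYP-D3(BJ)/def2-TZVP to be its value at B3LYP-D3(BJ)/def2-SVP: within 1.5 kcal/mol of that value eight times out of ten; of the 374 ranked pairs the ranking survives in 329; the 0.6 kcal/mol of a difference compares with 18.3 kcal/mol for a reaction energy on its own: at least double; the 1.5 kcal/mol reflects how the differences scatter, not how accurate either level is.

Carried over unchanged, this pair's difference would be off by 1.4 kcal/mol, within the 1.5 kcal/mol allowed; and a ranking is possible at B3LYP-D3(BJ)/def2-TZVP (the methyl member lower) but not at B3LYP-D3(BJ)/def2-SVP.

How often such an estimate holds was counted on some computed cases of the class; for further cases it may hold less often.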